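In `[CH2:9]=[S+:4][O-:8].C/[CH:2]=[CH:1]\c1cccnc1>>C[C@H:2]1[O:8][S:4][CH2:9][C@H:1]1c1cccnc1`, each reacting carbon of the alkene bears one group beyond its hydrogen: C1 carries a pyridine ring and C2 carries a methyl group. The ring carbon bonded to C1 and the ring nitrogen are separated by one further ring carbon. The double bond C1-C2 is drawn with the methyl group and the pyridine ring on the same side. In the other partner, `[CH2:9]=[S+:4][O-:8]`, the chain of three reacting atoms runs C9, S4, O8. C9 is a methylene end with two hydrogens and no other group; S4 stands in the middle of the chain with a formal positive charge and bears no substituent beyond C9 and O8; O8 is the terminal oxygen with a formal negative charge. In this drawing C9-S4 is a double bond. The step drawn here, read from left to right, is a 1,3-dipolar cycloaddition of a sulfine (a thiocarbonyl oxide) to an alkene.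

The carbon end of the three-atom chain meets the alkene at the carbon that bears the pyridine ring: C9-C1 is a new bond. The oxygen end meets the carbon that bears the methyl group: O8-C2 is a new bond. Two bonds thus form in the same step. C9-S4 drops to a single bond, and C1-C2 drops to a single bond. The transition state of this step is exo, and at the saddle point the reacting atoms form a ring of five atoms.

The drawn product is `C[C@H:2]1[O:8][S:4][CH2:9][C@H:1]1c1cccnc1`. Its atoms C1, C2, O8, S4 and C9 make up a five-membered ring, in which O8 is bonded to C2 and S4, and C9 is bonded to S4 and C1. The formal charges on S4 and O8 are gone from this drawing, and every atom in it is neutral. C1 keeps the pyridine ring and one hydrogen, and its ring neighbours are C2 and the methylene carbon C9. C2 keeps the methyl group and one hydrogen, and its ring neighbours are C1 and the oxygen O8. Both C1 and C2 are stereocentres in the product, each drawn with a defined configuration.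

A bond's progress is the share made of its change in Wiberg bond order from end to end of the path; the energies, electronic, in the gas phase, at B3LYP-D3(BJ)/def2-SVP, count from the complex of the two partners. The step has a barrier of 18.9 kcal/mol and a reaction energy of -36.1 kcal/mol. The saddle point in numbers: C9-C1 2.22 Å (bond order 0.38) and O8-C2 2.16 Å (bond order 0.32). The 299 steps of its class, computed alike, have a median of 37% for how far the two forming bonds have come at the saddle point, and eight of ten lie between 33% and 39%; here it is 36% on the mean: this step lies inside that span. These steps split at their median reaction energy, -30.6 kcal/mol: the more downhill half has its saddle points at a median of 36%, the other half at 38%: in this class the bonds have come less far at the saddle points of the more downhill steps; this step is of the more downhill half. From class to class: of the 87 classes computed alike, the third whose median reaction energies are the most downhill (-107.9 kcal/mol to -31.5 kcal/mol) has its classes' saddle points at a median of 27%, the middle third 39%, the third at the uphill end (-9.5 kcal/mol to +39.7 kcal/mol) 51%; this step's class, at -30.6 kcal/mol, is of the middle third; for related steps textbooks know this direction, the more downhill the earlier the saddle point, as the Hammond postulate. In this step's class the bonds have come within 4 points of the class's median in eight of ten or more of the steps: so much to allow for on a next step of the class; less far the more downhill that next step is. The def2-SVP basis is too small for the bonds of oxidised sulfur. On the same geometries the more reliable ωB97M-V/def2-TZVP gives this step a barrier of 26.1 kcal/mol and a reaction energy of -31.7 kcal/mol. At ωB97M-V/def2-TZVP the median reaction energy for this step's class would be about -27 kcal/mol in place of -30.6 kcal/mol.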